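Look at this step with me: `C#C[C:1](N)([OH:3])[CH2:6]C[C:4](C)=[CH2:9]>>C#C[C:1](N)=[O:3].C[C:4]1([CH3:9])C[CH2:6]1`. What came to the forecaster's mind on seeing it? The forecaster thought of a concerted fragmentation at C1.

Now read the drawing yourself. C1 carries the amino group, the hydroxyl group, the alkynyl group and the chain. C6-C1 breaks, H3-O3 breaks, C9-H3 forms and C4-C6 forms. C1-O3 rises to a double bond and C4-C9 drops to a single bond. C4 and C6 are joined through one methylene, so a three-membered ring closes.

What would you make of that? The forecaster reasoned that H3, O3, C1, C6, C4 and C9 would make up a cyclic transition state, formally like a retro-ene process. The forecaster judged this step more demanding than an ordinary retro-ene fragmentation because a cyclopropane would have to be built in the same motion. It reasoned that the loss of the alkene pi bond would add to that demand. The forecaster thought the amino and hydroxyl groups would help by stabilising the carbonyl character developing at C1. Even so, the transfer of the hydrogen across the framework should keep the climb a hard one.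

And the transition state itself? The forecaster expected carbonyl formation to drive the fragmentation, with the hydrogen following. It expected the breaking and forming bonds all to stand at intermediate stages, so the transition state would sit centrally along the path.

Now turn to the calculation. First the ground rules: unless something else is named, an energy here is an electronic energy at ωB97M-V/def2-TZVP on geometries from B3LYP-D3(BJ)/def2-SVP in the gas phase, and a barrier is counted from the minimum at the reactant end of the path. How high is the climb? The computed step has a barrier in electronic energy above the minimum at the reactant end of the path at ωB97M-V/def2-TZVP//B3LYP-D3(BJ)/def2-SVP in the gas phase that comes to 72.6 kcal/mol. The blind forecast of 52.0 kcal/mol for the barrier in electronic energy above the minimum at the reactant end of the path at ωB97M-V/def2-TZVP//B3LYP-D3(BJ)/def2-SVP in the gas phase came out 20.6 kcal/mol too low. Across the whole step, the calculation gives a reaction energy of -1.8 kcal/mol in electronic energy between the minima at the two ends of the path at ωB97M-V/def2-TZVP//B3LYP-D3(BJ)/def2-SVP in the gas phase.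

What does the saddle point look like? It carries a single imaginary frequency of 1262i cm-1. Which atoms move in that mode? H3-O3 makes up 51% of the stretching of the four forming and breaking bonds in the imaginary mode, and C9-H3 makes up 47% of the stretching of the four forming and breaking bonds in the imaginary mode.

Take the carbon-carbon bond that breaks. You begin with C6-C1 at 1.55 Å at the reactant end of the path and arrive at C6-C1 at 2.17 Å at the transition state. The forecast of 2.15 Å for C6-C1 came out 0.02 Å too short, which counts as a hit.

Next, the bond that receives the hydrogen. For this one you have C9-H3 at 1.10 Å at the product end of the path, against C9-H3 at 1.30 Å at the transition state. The forecast of 1.35 Å for C9-H3 came out 0.05 Å too long, which counts as a hit.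

What about the two remaining bonds? On the oxygen side of the moving hydrogen you read H3-O3 at 0.97 Å at the reactant end of the path and H3-O3 at 1.28 Å at the transition state. In the new ring you read C4-C6 at 1.51 Å at the product end of the path and C4-C6 at 2.13 Å at the transition state.

How far has each bond come? Here a word on terms: the bond orders are of Wiberg's kind, in the IAO basis and the charges are IAO charges, at B3LYP-D3(BJ)/def2-SVP. For the two forming bonds, the bond order of C4-C6 at the transition state, 0.33, is smaller than that of C9-H3, 0.49. For the two breaking bonds, the bond order of C6-C1 at the transition state, 0.45, is larger than that of H3-O3, 0.38. H3-O3 has made 55% of its change in bond order at the transition state, and C6-C1 has made 54% of its change in bond order. C9-H3 has made 50% of its change in bond order, while C4-C6 has made 34% of its change in bond order. On average the four forming and breaking bonds stand at 48% of their change in bond order, and the optimised structure has a synchronicity of 0.90 at the transition state. The path has a single stage. The blind forecast that the transition state would be central holds: this is a central transition state.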